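Given `C=[CH:3][CH:8]=O.C[CH2:1]C>>C[CH:1](C)[CH:8]=O.C=[CH2:3]`, in which H1-C3 and C1-C8 must form while C1-H1 and C8-C3 must break, how high is the barrier of this step?

In this step, as in every member of its class, a carbon-carbon bond forms, a carbon-hydrogen bond forms, a carbon-carbon bond breaks and a carbon-hydrogen bond breaks; the members are steps that start from two molecules, all from a public data set and recomputed here. Of a structure only the changing bonds, and which of them have an atom in common, decide on membership; 10 non-hydrogen atoms is the largest member's size.

One reactant, `C=[CH:3][CH:8]=O`, is propenal, an unbranched chain of three carbons with an oxygen on one end. C8 is its aldehyde carbon: it bears one hydrogen, a double bond to oxygen and the single bond to C3. C3 is the middle carbon of the chain: it bears one hydrogen, the single bond to C8 and a double bond to the methylene end. The other reactant, `C[CH2:1]C`, is propane, a saturated chain of three carbons. C1 is its middle carbon: it bears two methyl groups, one unnamed hydrogen and H1. Three carbons exchange a partner: C8 exchanges C3 for C1, C3 exchanges C8 for H1, and C1 exchanges H1 for C8. At the saddle point C1, H1, C3 and C8 are the reacting atoms, and they form a ring of four atoms. The new bond in `C[CH:1](C)[CH:8]=O`, isobutyraldehyde, is C1-C8: C1 now bears two methyl groups, one hydrogen and the aldehyde group. The new bond in `C=[CH2:3]`, ethene, is H1-C3: C3 now bears two hydrogens and the double bond to the methylene end.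

The two barriers told here count from the separated molecules; in this class two molecules meet at the saddle point; all at B3LYP-D3(BJ)/def2-SVP, geometries and harmonic frequencies too, as ideal gases at 298.15 K and 1 atm each. The Gibbs free energy of activation is the electronic barrier plus the changes in zero-point energy and thermal enthalpy, plus the entropy term, which is minus the temperature times the change in entropy. For this step the calculation gives 81.0 kcal/mol in electronic energy and 90.2 kcal/mol in free energy: its correction is +9.2 kcal/mol. At the saddle point the two partners travel and tumble as one body; the free motion that is lost shows in the entropy term, +11.9 kcal/mol by itself. Four in five of 85 counted steps of the class show a correction from +8.4 kcal/mol to +11.1 kcal/mol, median +9.8 kcal/mol; this step's correction lies inside that range. With 9.8 kcal/mol added, the electronic barrier met the barrier in free energy within 1.4 kcal/mol in at least four of five counted steps; the same serves for a further step of the class. The rule's answer for this step is 90.8 kcal/mol, the calculated barrier 90.2 kcal/mol; they part by 0.6 kcal/mol: inside the margin.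

How often such an estimate holds was counted on some computed cases of the class; for further cases it may hold less often.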